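The reactant `F[C:4]1=[C:7](c2ccccc2)[O:8][C:1](=[O:2])[C:3]1=[O:9]` is a five-membered ring of C1, C3, C4, C7 and O8. Fluorine sits on C4 and a phenyl group on C7, and these two carbons share the ring's carbon-carbon double bond. Next to C4 stands C3, a ketone carbon bearing O9. Next to C3 stands C1, a carbonyl carbon bearing O2. C1 has no substituent of its own: its three neighbours are O2, C3 and the ring oxygen O8, and O8 links it to C7 as the ester group of the ring.

What leaves the ring? The reaction as drawn is `F[C:4]1=[C:7](c2ccccc2)[O:8][C:1](=[O:2])[C:3]1=[O:9]>>[O+:2]#[C-:1].F[C:4]([C:7](c1ccccc1)=[O:8])=[C:3]=[O:9]`. C1 and O2 depart as carbon monoxide, `[C-]#[O+]`. The remaining atoms stay in one open chain, `O=C=C(F)C(=O)c1ccccc1`, a ketene with a benzoyl group on its fluorine-bearing carbon.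

Which bonds must break? Two of them: O8-C1 and C1-C3, the two ring bonds at C1. Both are single bonds as drawn, and with both gone the ring is open and C1 stands apart with O2.

What becomes of the bonds that stay? O8 begins with two single bonds and ends as the carbonyl oxygen on C7, so O8-C7 rises to a double bond. C4-C7 drops to a single bond. C3-C4 rises to a double bond, which gives the chain its ketene unit of C4, C3 and O9. C1-O2 rises to a triple bond.

How high is the barrier to this loss of carbon monoxide?

Energies are electronic, at B3LYP-D3(BJ)/def2-SVP; the barrier is counted from the minimum at the reactant end of the path; each number in a solvent rests on single points at the gas-phase geometries and is set against the gas phase; 0.5 kcal/mol or less counts as about the same. The calculation finds a barrier of 36.2 kcal/mol in the gas phase for this step. The conductor-like model raises the barrier by 3.2 kcal/mol in acetonitrile and raises it by 1.8 kcal/mol in toluene. SMD raises the barrier by 4.7 kcal/mol in acetonitrile and raises it by 3.1 kcal/mol in toluene. Between the conductor-like model and SMD the barrier differs most for acetonitrile: by 1.5 kcal/mol, SMD's being the higher.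

Charges are IAO charges. The labelled atoms are C1, C3, C4, C7 and O8 of the ring as drawn, with the carbonyl oxygens O2 and O9: O8-C1 and C1-C3 break, O8-C7 and C3-C4 rise to double bonds, C1-O2 rises to a triple bond, C4-C7 drops to a single bond, and C3-O9 is drawn as a double bond on both sides. Signs aside, the labelled atoms bear 0.22 e less charge at the transition state than at the reactant end of the path. In every 100 steps computed alike whose labelled atoms bear over 0.10 e less charge, signs aside, at the transition state, acetonitrile in the conductor-like model lowers the barrier in 31, raises it in 33 and leaves it about the same in 36: this step belongs to the 33 with the higher barrier; in SMD acetonitrile raises this step's barrier.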